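`FC(F)(F)c1ccc([S@@:9]([CH2:3][CH3:5])=[O:4])cc1`

The bonds to be made and broken, H5-O4, H5-C5 and C3-S9, stand in one line of structures: `FC(F)(F)c1ccc([S@@:9]([CH2:3][CH3:5])=[O:4])cc1>>[CH2:5]=[CH2:3].FC(F)(F)c1ccc([S:9][OH:4])cc1`. The step drawn here, read from left to right, is a sulfoxide syn elimination.

H5-O4 is the one bond that forms, between a hydrogen and the oxygen of the sulfoxide. Two bonds break: H5-C5, on the methyl end of the ethyl group, and C3-S9, which joins that group to sulfur. C5-C3 rises to a double bond, and S9-O4 drops to a single bond.

The reactant `[CH3:5][CH2:3][S@@:9](=[O:4])c1ccc(C(F)(F)F)cc1` is one neutral molecule. Its sulfur, S9, carries three groups as drawn: the ethyl group through its methylene carbon C3, the oxygen O4, and a benzene ring. The ring has two substituents, S9 on one carbon and a trifluoromethyl group on the carbon opposite, in the para position. The drawing marks S9 as a stereocentre. C3 bears two hydrogens besides its links to C5 and S9. C5 bears three hydrogens, and H5 is the one of them that the notation names as reacting. O4 is bonded to S9 alone.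

The five reacting atoms make a chain in the reactant: H5 on C5, C5 on C3, C3 on S9, S9 on O4. The new bond H5-O4 joins the two ends of that chain. The benzene ring and the trifluoromethyl group stand unchanged on both sides of the arrow.

Two molecules stand on the right. One is ethylene, `C=C`, with two methylene ends. The other is a sulfenic acid, `[OH:4][S:9]c1ccc(C(F)(F)F)cc1`, with a new hydroxyl group on S9, which bears the benzene ring as its other group and is no longer a stereocentre.

Counted from the reactant at its lowest located minimum; in this class one molecule passes through the saddle point; all at B3LYP-D3(BJ)/def2-SVP in the gas phase, the geometries and harmonic frequencies too. Vibrations keep half a quantum each even at absolute zero: the zero-point energy; its change on the way to the saddle point goes into the barrier. The barrier goes from 23.3 kcal/mol in electronic energy to 19.5 kcal/mol with zero-point energy: by -3.8 kcal/mol. Over 66 counted reactions of the class: a median of -4.0 kcal/mol, -4.3 kcal/mol to -3.6 kcal/mol for four in five. Taking 4.0 kcal/mol off the electronic barrier of each of these reactions gave the one with zero-point energy to within 0.4 kcal/mol in at least four cases in five: the margin to keep. 23.3 kcal/mol less 4.0 kcal/mol leaves 19.3 kcal/mol; computed: 19.5 kcal/mol; the gap, 0.2 kcal/mol, lies inside the margin. B3LYP-D3(BJ)/def2-SVP puts this step's electronic barrier too low: on the same geometries ωB97M-V/def2-TZVP gives 35.4 kcal/mol.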